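Notes to self on the breakdown of `C=CNC(=O)NC`. Start with what is drawn. The labelled reactant is `C=[CH:9][NH:5][C:6](=O)[NH:2]C`. C6 is the carbonyl carbon, and it carries two nitrogens. N2 bears a methyl group and a hydrogen. N5 bears a hydrogen and the vinyl carbon C9, which is double-bonded to an unsubstituted methylene end. The products are `C=[CH:9][NH:2]C` and `O=[C:6]=[NH:5]`. Reading the two sides against each other: N2-C9 forms, N5-C9 breaks, N2-C6 breaks. N5 stays on C6 and ends up in the fragment with the oxygen. The four reacting atoms N2, C6, N5 and C9 make a ring of four atoms at the transition state.

What would one expect from the structures alone? The forecaster reasoned that a four-centre arrangement offers no easy route, and it reasoned that the vinyl group would give no help to a nitrogen arriving at C9. It thought the small product would only become stable once N5 is free of C9, so the barrier was expected to be high. On the sequence, the forecaster judged N2-C6 to be the weakest link, since the lone pair on N5 could push toward C6 and loosen it. The forecaster thought N5-C9 should resist until N2 has bonded to C9. The path would then start with N2-C6 stretching and end with N5-C9 giving way, which the forecaster pictured as two stages around a single transition state. The forecaster assumed that the transfer of N2 itself would cost the energy, so the transition state should be neither reactant-like nor product-like.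

Now along the path. Conventions, once: what follows is electronic energy at B3LYP-D3(BJ)/def2-SVP in the gas phase wherever nothing else is named, with each barrier counted from the minimum at the reactant end of the path. Also, the bond orders are of Wiberg's kind, in the IAO basis and the charges are IAO charges.

The thing to check at a point near the reactant end is how distant N2 and C9 are and what the two old bonds look like. In the calculation, 25% into the stretch of the path in which the bonds change, the electronic energy at B3LYP-D3(BJ)/def2-SVP in the gas phase stands at 23.4 kcal/mol above the minimum at the reactant end of the path; N2-C9 is 2.55 Å long (bond order 0.02), N5-C9 is 1.43 Å long (1.01), N2-C6 is 1.41 Å long (1.02).

Next question: where is the top? Here the transition state lies at 60% of the stretch of the path in which the bonds change. As to its position, the blind forecast that the transition state would be central holds: judged by how far the bond changes have come, the transition state is central. One further fact about the ring there: N2-C9 is further along than N2-C6 at the transition state.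

How high is it? The path's own top corresponds to a barrier of 70.8 kcal/mol in electronic energy above the minimum at the reactant end of the path at B3LYP-D3(BJ)/def2-SVP in the gas phase. Single points on the same geometries yield a barrier of 68.3 kcal/mol in electronic energy above the minimum at the reactant end of the path at ωB97M-V/def2-TZVP//B3LYP-D3(BJ)/def2-SVP in the gas phase. The blind forecast of 58.0 kcal/mol for the barrier in electronic energy above the minimum at the reactant end of the path at B3LYP-D3(BJ)/def2-SVP in the gas phase came out 12.8 kcal/mol too low.

For the timing of the individual bonds I keep the three markers side by side: N2-C9 is half changed at 58% of the stretch of the path in which the bonds change, N5-C9 is half changed at 61% of that stretch, and N2-C6 is half changed at 74% of that stretch. On the question of sequence, the blind forecast that N2-C6 would change before N5-C9 along the path has the numbers leaning against it: they put N5-C9 ahead, though not by enough on every measure for a firm call. Concerning the overall shape of the path, the forecast that the path would run in two stages does not hold: along the path the bonds change in one stage.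

Finally the product end, where the thing to look at is the separation of the two fragments, meaning N5 from C9 and N2 from C6, and the state of the new bond to C9. The computed path shows that 99% into the stretch of the path in which the bonds change, the electronic energy at B3LYP-D3(BJ)/def2-SVP in the gas phase stands at 29.4 kcal/mol above the minimum at the reactant end of the path; N2-C9 is 1.39 Å long (bond order 1.11), N5-C9 is 2.77 Å long (0.01), N2-C6 is 2.32 Å long (0.11).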